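Which bonds change in `C[CH:2](N)[NH:7][CH:1]=O>>[H]/[N:7]=[C:2](/C)N.O=[CH2:1]`, and what barrier does this step have?

Three bonds decide the bookkeeping: C1-H2 has to form, while C2-H2 and N7-C1 have to break. A class means here the same pattern of bonds that form, break or change their order, between the same elements; its members are steps of two public data sets, computed anew.

Look at the reactant, `C[CH:2](N)[NH:7][CH:1]=O`, atom by atom. It is a formamide. C1 is the formyl carbon, and it carries a hydrogen of its own, a double bond to oxygen and a single bond to N7. N7 is the amide nitrogen, which bears one hydrogen and links C1 to C2. C2 is a saturated carbon with four neighbours: a methyl group, an amino group, N7 and H2. C1 and C2 have no bond to each other as drawn; N7 stands between them.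

Now take the changes. H2 is handed from C2 to C1 in the same step in which N7-C1 breaks. At the saddle point the reacting atoms C1, N7, C2 and H2 form a ring of four atoms. N7-C1 is the single link between the formyl part and the rest of the molecule, so breaking it gives two molecules. C2-N7 rises to a double bond. One product is acetamidine, `[H]/[N:7]=[C:2](/C)N`, in which C2 now bears that double bond in place of H2. The other is formaldehyde, `[CH2:1]=O`, in which C1 now bears two hydrogens. The methyl group, the amino group and the carbon-oxygen double bond are drawn alike on both sides, and every atom is drawn neutral throughout.

Counted from the minimum at the reactant end of the path: electronic energies, gas phase, geometries from B3LYP-D3(BJ)/def2-SVP throughout. 66.5 kcal/mol at M06-2X/def2-TZVP, 65.7 kcal/mol at ωB97M-V/def2-TZVP: this step's barrier moves by -0.8 kcal/mol between the two. In its class, 86 steps computed alike, the same change comes to -1.1 kcal/mol in the median and to between -2.0 kcal/mol and -0.3 kcal/mol in eight of ten: this step lies inside that span. The barrier at M06-2X/def2-TZVP with the class's median added came within 0.9 kcal/mol of the barrier at ωB97M-V/def2-TZVP in eight of ten or more of these steps: allow for as much on a next step of the class. On this step itself 66.5 kcal/mol with the median added gives 65.4 kcal/mol, 0.3 kcal/mol from the 65.7 kcal/mol at ωB97M-V/def2-TZVP: within that allowance; taken as it is, the barrier at M06-2X/def2-TZVP misses that at ωB97M-V/def2-TZVP by 0.8 kcal/mol; this step is one of the 86 steps counted.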